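The bonds to make and break, by their atom labels, come straight off this reaction: `C=[C:6]([C:3](N)=O)[C@@H:5](C)[OH:2]>>C=[C:6]=[CH:5]C.N[C:3](=O)[OH:2]`. The steps classed with this one are steps that start from one molecule, taken from two public data sets and computed anew; they share one pattern of bonds with it: a carbon-oxygen bond forms, a carbon-carbon bond breaks, a carbon-oxygen bond breaks and a carbon-carbon single bond becomes a double bond. In the steps of one class the same bonds change and the same ones share an atom; the members have at most 10 non-hydrogen atoms.

C3-O2 is the one new sigma link, and C3-C6 and C5-O2 are the two bonds that break. C5-C6 rises to a double bond. The starting material is a single molecule, an allylic alcohol that also carries a primary amide. C6 is an alkene carbon: it holds a methylene end through its double bond, and its two single bonds run to C3 and C5. C3 is the amide carbon, with its carbonyl oxygen and its amino group. C5 is a stereocentre bearing a methyl group, one hydrogen and the hydroxyl oxygen O2. At the saddle point the reacting atoms C3, O2, C5 and C6 form a ring of four atoms. Two molecules come out. One is an allene, in which C6 now has a double bond on each side, to the methylene end and to C5. The other is carbamic acid, in which C3 now bears O2 as a hydroxyl group.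

Gas phase, electronic energies, barriers from the minimum at the reactant end of the path; the geometries come from B3LYP-D3(BJ)/def2-SVP. This step's barrier is 81.2 kcal/mol at B3LYP/def2-SVP and 81.3 kcal/mol at B3LYP-D3(BJ)/def2-SVP: it moves by +0.1 kcal/mol. The class's own record, 343 steps computed alike: a median move of -0.1 kcal/mol, eight of ten from -0.8 kcal/mol to +0.4 kcal/mol: this step lies inside that span. The class's median move is small, -0.1 kcal/mol, so it is the allowance that counts; what carries over to a next step computed alike is the barrier at B3LYP/def2-SVP plus the class's median, with an allowance of 0.7 kcal/mol, as an estimate of the barrier at B3LYP-D3(BJ)/def2-SVP: eight of ten or more of the counted steps lay inside. This step's own barriers, 81.2 kcal/mol at B3LYP/def2-SVP and 81.3 kcal/mol at B3LYP-D3(BJ)/def2-SVP, differ by 0.1 kcal/mol; the class's median added gives a sum of 81.1 kcal/mol, 0.2 kcal/mol away: within the allowance; here the barrier at B3LYP/def2-SVP taken as it is lies nearer than the sum. This step is one of the 343 steps counted.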